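`[N-:7]=[N+:5]=[O:2].C[C:4]#[C:3]c1ccc(Br)cc1`

What barrier, what lengths for O2-C3 and N7-C4 and what position of the transition state belong to the step `[N-:7]=[N+:5]=[O:2].C[C:4]#[C:3]c1ccc(Br)cc1>>C[c:4]1[n:7][n:5][o:2][c:3]1-c1ccc(Br)cc1`?

On seeing the structures, the forecaster thought that nitrous oxide would be an exceptionally reluctant reactant. The step drawn here, read from left to right, is a 1,3-dipolar cycloaddition of nitrous oxide to an alkyne. Partner A is `[N-:7]=[N+:5]=[O:2]`, which bears O2, N5 and N7, and partner B is `C[C:4]#[C:3]c1ccc(Br)cc1`, which bears C3 and C4. In partner A the chain runs from O2 through N5 to N7, with O2 and N7 as its two ends. In partner B a triple bond joins C3 and C4; C3 carries the aryl ring with the bromine, and C4 carries the methyl group. Two bonds form, O2-C3 and N7-C4, and they close a five-membered ring of O2, N5, N7, C4 and C3.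

The forecaster reasoned that the electronegative ends of partner A would give it low frontier orbitals, poorly matched to the alkyne. It expected that bending the linear molecule toward the shape needed in the ring would cost considerable energy. The forecaster inferred its figure for the barrier from these two costs.

For the lengths, the forecaster expected N7 to be the more nucleophilic end, with the larger orbital lobe there, but this is probably mistaken: in nitrous oxide the oxygen is usually taken as the nucleophilic end, with the larger HOMO lobe. On the forecaster's premise, N7 should come close to C4, the carbon with the methyl group. O2 would be the harder end, less willing to bind carbon, and it would have to approach C3 past the aryl ring. The forecaster concluded that N7-C4 would be distinctly shorter than O2-C3 at the transition state.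

For the position, the forecaster reasoned that the new ring would bring the product real stabilisation. It expected the partial bonds to stay far from their final lengths, and it expected partner A to be substantially bent already. The forecaster concluded that the transition state would be central.

Now the calculation. What follows is electronic energy at ωB97M-V/def2-TZVP on geometries from B3LYP-D3(BJ)/def2-SVP in the gas phase, with each barrier counted from the complex of the two partners, wherever nothing else is named. The path runs in one stage. For the height of the pass, the calculation gives a 33.0 kcal/mol barrier in electronic energy above the complex of the two partners at ωB97M-V/def2-TZVP//B3LYP-D3(BJ)/def2-SVP in the gas phase. The blind forecast of 29.0 kcal/mol for the barrier in electronic energy above the complex of the two partners at ωB97M-V/def2-TZVP//B3LYP-D3(BJ)/def2-SVP in the gas phase turned out 4.0 kcal/mol too low. The whole step comes to a reaction energy of -41.5 kcal/mol in electronic energy between the minima at the two ends of the path at ωB97M-V/def2-TZVP//B3LYP-D3(BJ)/def2-SVP in the gas phase.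

Next come the two new contacts. The optimised structure has an N7-C4 distance of 2.01 Å at the transition state. The forecast of 2.05 Å for N7-C4 turned out 0.04 Å too long, which counts as a hit. The oxygen end shows an O2-C3 distance of 2.20 Å. The forecast of 2.35 Å for O2-C3 turned out 0.15 Å too long, which counts as a hit. For scale, the ring finishes with an N7-C4 distance of 1.38 Å at the product end of the path and an O2-C3 distance of 1.34 Å.

The remaining question is how far the bonds have come, and for it the bond orders are of Wiberg's kind, in the IAO basis and the charges are IAO charges, at B3LYP-D3(BJ)/def2-SVP. The old framework stands at O2-N5 with a bond order of 1.43 at the transition state, N5-N7 with a bond order of 2.11 and C3-C4 with a bond order of 2.36. The new bonds appear as O2-C3 with a bond order of 0.25 and N7-C4 with a bond order of 0.38. Between the partners, partner B has given up 0.12 e of charge at the transition state, and partner A has taken up 0.12 e of charge at the transition state. The pair of new bonds shows a synchronicity of 0.83 at the transition state. O2-C3 has made 22% of its change in bond order at the transition state, and N7-C4 has made 30% of its change in bond order. On average the two forming bonds stand at 26% of their change in bond order. The blind forecast that the transition state would be central does not hold: this is an early transition state.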